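Student: In `C[CH:1]([CH:2]=[C:6]=[O:5])[NH:7]O>>C/[CH:1]=[CH:2]/[C:6](=[O:5])[NH:7]O`, which bonds have to be made and broken, and what sits at the reacting atoms?

Tutor: Start at the nitrogen. N7-C6 has to be made and N7-C1 has to be broken, so N7 leaves one carbon and ends up on another. By its class are meant the steps of two public data sets, computed anew, that share its pattern of bonds formed, broken and changed in order between the same elements.

Now take the reactant `C[CH:1]([CH:2]=[C:6]=[O:5])[NH:7]O` atom by atom. C1 is a saturated carbon, and it carries a methyl group, one hydrogen, N7 and C2. C2 carries one hydrogen and is joined to C6 by a double bond. C6 carries no hydrogen and has a second double bond, to O5. C2, C6 and O5 make up a ketene. N7 carries one hydrogen and a hydroxyl group, and both of them stay on N7 in this step. In the reactant, the path from N7 to C6 runs over two carbon atoms, C1 and C2.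

Two further bonds change as drawn. C6-C2 drops to a single bond, and C2-C1 rises to a double bond. C6-O5 is drawn as a double bond on both sides of the arrow. At the saddle point, four of the five labelled atoms form a ring, and one bond that changes only in its computed order, C6-O5, lies outside it. No atom enters or leaves, so the two molecules are isomers.

The product `C/[CH:1]=[CH:2]/[C:6](=[O:5])[NH:7]O` is a hydroxamic acid. New in it are the bond N7-C6, which places the nitrogen on the carbonyl carbon C6, and the trans double bond C2-C1, with the methyl group and one hydrogen on C1.

The geometries come from B3LYP-D3(BJ)/def2-SVP; the barriers, electronic energies in the gas phase, count from the minimum at the reactant end of the path. Between B3LYP/def2-SVP and B3LYP-D3(BJ)/def2-SVP this step's barrier moves by +0.1 kcal/mol: from 29.9 kcal/mol to 30.0 kcal/mol. Its class, 181 steps computed alike, has a median of -0.4 kcal/mol for that change, with eight of ten from -1.1 kcal/mol to +0.1 kcal/mol: this step lies at the upper edge of that span. A small median move, -0.4 kcal/mol: what counts on a next step of this class computed alike is the allowance, 0.7 kcal/mol around the barrier at B3LYP/def2-SVP with the median added: it held in eight of ten or more of these steps. On this step itself 29.9 kcal/mol with the median added gives 29.5 kcal/mol, 0.5 kcal/mol from the 30.0 kcal/mol at B3LYP-D3(BJ)/def2-SVP: within that allowance; with nothing added the two barriers lie 0.1 kcal/mol apart; this step is itself among the 181 steps counted.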